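Looking at `CC[SiH2:3][N:7](C)[C:4](C)=[O:1]>>CC[SiH2:3][O:1]/[C:4](C)=[N:7]/C`, the forecaster thought of a ring of silicon, nitrogen, carbon and oxygen through which the silyl group would have to pass.

The step drawn here, read from left to right, is a 1,3-shift of a silyl group from nitrogen to oxygen.

What can be read off the drawings? In the reactant Si3 is bonded to N7, and N7 also bears a methyl group and C4. C4 carries a methyl group and the double bond to O1. In the product Si3 is bonded to O1, and C4 is double-bonded to N7. Si3-N7 breaks, Si3-O1 forms, N7-C4 rises to a double bond and C4-O1 drops to a single bond. The ethyl group stays on silicon throughout.

How could silicon get across? The forecaster reasoned that silicon could expand its coordination readily. It pictured a roughly trigonal bipyramidal silicon at the saddle point. It mistakenly supposed that N7 and O1 would stand in the two apical positions, and the ethyl group and the two hydrogens would lie in the equatorial plane, though so small a ring can span only adjacent positions on silicon.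

Where on the path should the saddle point lie? The forecaster judged the amide nitrogen a good donor and the carbonyl oxygen a capable acceptor for silicon. It reasoned that the bond lost and the bond gained would be of comparable strength, which is probably mistaken, as silicon usually bonds much more strongly to oxygen than to nitrogen. It concluded that the transition state should be central and that Si3-N7 and Si3-O1 should be equally long there.

What should the passage cost? The forecaster expected the tight ring and a partial loss of amide conjugation to demand energy. It reasoned that the hypervalent silicon and the bonding kept at both ends would keep the cost below that of a full bond dissociation. It inferred one figure for the barrier from that balance.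

How high is the step, then? By way of convention, unless something else is named, an energy here is an electronic energy at ωB97M-V/def2-TZVP on geometries from B3LYP-D3(BJ)/def2-SVP in the gas phase, and a barrier is counted from the reactant at its lowest located minimum. The climb comes out as a barrier of 13.5 kcal/mol in electronic energy above the reactant at its lowest located minimum at ωB97M-V/def2-TZVP//B3LYP-D3(BJ)/def2-SVP in the gas phase. The blind forecast of 24.0 kcal/mol for the barrier in electronic energy above the reactant at its lowest located minimum at ωB97M-V/def2-TZVP//B3LYP-D3(BJ)/def2-SVP in the gas phase was 10.5 kcal/mol too high.

What of the bond that breaks? The calculation has Si3-N7 at 1.80 Å at the reactant end of the path and Si3-N7 at 2.01 Å at the transition state. The forecast of 2.05 Å for Si3-N7 was 0.04 Å too long, which counts as a hit.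

And the bond that forms? The optimised path has Si3-O1 at 1.72 Å at the product end of the path, against Si3-O1 at 1.95 Å at the transition state. The forecast of 2.05 Å for Si3-O1 was 0.10 Å too long, which counts as a hit.

What remains is the electronic side of the saddle point. By bond order is meant the Wiberg bond order in the IAO basis, by charge the IAO charge, at B3LYP-D3(BJ)/def2-SVP. The two silicon bonds stand as Si3-O1 with a bond order of 0.43 at the transition state and Si3-N7 with a bond order of 0.47. Around C4 stand N7-C4 with a bond order of 1.53 and C4-O1 with a bond order of 1.30.

How do the atoms of the ring share the charge? Silicon opens the list with 0.89 e on Si3 at the reactant end of the path and 0.92 e on Si3 at the transition state. Next come -0.43 e on N7 at the reactant end of the path and -0.35 e on N7 at the transition state. The oxygen has -0.49 e on O1 at the reactant end of the path and -0.53 e on O1 at the transition state.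

How far along the way is the saddle point? Si3-O1 has covered 56% of the way to its product bond order, and Si3-N7 has covered 44% of the way to its product bond order. The two forming and breaking bonds have made 50% of their change in bond order on average. Along the path the bonds change in one stage. The blind forecast that the transition state would be central holds: the saddle point is central.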